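The question is this: for the step `C[O:5][C@H:8](O)[N:6](O)[CH3:4]>>O/[N:6]=[CH:8]\O.C[O:5][CH3:4]`, what is the barrier, where does it stand among the steps of its class, and what allowance goes with a next step of that class? On C8 of `C[O:5][C@H:8](O)[N:6]([CH3:4])O` sit a hydrogen, a hydroxyl group and a methoxy group whose oxygen is O5, and the fourth bond of C8 goes to N6. C8 is a stereocentre, drawn with a defined configuration. N6 has three single bonds: to C8, to the oxygen of a second hydroxyl group, and to the methyl carbon C4. Every atom is drawn without a formal charge. The step takes this one molecule to two, `O/C=N\O` and `COC`. By its class are meant the steps of two public data sets, computed anew, that share its pattern of bonds formed, broken and changed in order between the same elements.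

One bond forms and two bonds break. At N6, C4-N6 breaks, and the methyl group goes over to O5, where C4-O5 forms. At C8, C8-O5 breaks, and O5 departs with two methyl groups on it, as dimethyl ether. At the saddle point the reacting atoms C4, O5, C8 and N6 form a ring of four atoms. C8-N6 rises to a double bond. In the new molecule C8 bears a hydrogen and a hydroxyl group and is no longer a stereocentre, N6 bears only its hydroxyl group beside C8, and the two hydroxyl groups are drawn on the same side of the double bond. As drawn, every hydrogen stays on the atom that carries it in the reactant.

Gas phase, electronic energies, barriers from the minimum at the reactant end of the path; the geometries come from B3LYP-D3(BJ)/def2-SVP. This step's barrier reads 80.7 kcal/mol at B3LYP/def2-SVP and 80.6 kcal/mol at B3LYP-D3(BJ)/def2-SVP, a move by -0.1 kcal/mol. That move has a median of -0.3 kcal/mol in its class (143 steps computed alike) and runs from -1.0 kcal/mol to +0.3 kcal/mol in eight of ten: this step lies inside that span. A small median move, -0.3 kcal/mol: what counts on a next step of this class computed alike is the allowance, 0.7 kcal/mol around the barrier at B3LYP/def2-SVP with the median added: it held in eight of ten or more of these steps. On this step itself 80.7 kcal/mol with the median added gives 80.4 kcal/mol, 0.2 kcal/mol from the 80.6 kcal/mol at B3LYP-D3(BJ)/def2-SVP: within that allowance; with nothing added the two barriers lie 0.1 kcal/mol apart; this step is one of the 143 steps counted.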